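`CC[N:7]=[N+:2]=[N-:9].N#C[C:3](C#N)=[CH2:8]`

The question is what the exchange of ethyl for 4-nitrophenyl on N7 of the azide does to this step: `CC[N:7]=[N+:2]=[N-:9].N#C[C:3](C#N)=[CH2:8]>>CC[N:7]1[N:2]=[N:9][CH2:8][C:3]1(C#N)C#N`.

As drawn, `CC[N:7]=[N+:2]=[N-:9]` carries the ethyl group on N7, and `O=[N+]([O-])c1ccc([N:7]=[N+:2]=[N-:9])cc1` carries the 4-nitrophenyl group on that same atom. The nitro group stands on the ring position opposite N7. In the alkene `N#C[C:3](C#N)=[CH2:8]`, C3 bears two cyano groups and C8 is a methylene end. N2 stands in the middle of the azide, between N7 and N9. Two bonds form, N7-C3 and N9-C8. C3-C8 drops to a single bond, and N7-N2 drops to a single bond too. The product `CCN1N=NCC1(C#N)C#N` holds a five-membered ring. The change therefore sits directly on an atom that gains a bond.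

From the structures the forecaster reasoned that the azide would act as the nucleophilic partner. The forecaster pictured N9 reaching for the electrophilic end C8 of the alkene. It expected the filled orbital of the azide to meet the empty orbital of the alkene. An electron-rich azide should then have a low barrier, and an electron-poor one should have a high barrier. An ethyl group should leave N9 nucleophilic. A 4-nitrophenyl group should pull density through the ring and out of the azide, leaving N9 a poorer nucleophile. The forecaster reasoned that the aryl azide would give up part of its ground-state conjugation in bending. The forecaster concluded that the ethyl member would have the lower barrier, and it guessed a definite gap between the two.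

The setting, unless another is named: electronic energy, ωB97M-V/def2-TZVP//B3LYP-D3(BJ)/def2-SVP, the gas phase, with a barrier measured from the separated molecules. The blind forecast that the ethyl member would have the lower barrier holds: the barrier in electronic energy above the separated molecules at ωB97M-V/def2-TZVP//B3LYP-D3(BJ)/def2-SVP in the gas phase for the 4-nitrophenyl member, 19.5 kcal/mol, is higher than that for the ethyl member, 15.9 kcal/mol. On the size of the difference, the blind forecast of 4.0 kcal/mol for the gap by which the ethyl member would lie below the other, both barriers taken in electronic energy above the separated molecules at ωB97M-V/def2-TZVP//B3LYP-D3(BJ)/def2-SVP in the gas phase, came out 0.4 kcal/mol too large, which counts as a hit. In the calculation, the barrier in electronic energy above the separated molecules at ωB97M-V/def2-TZVP//B3LYP-D3(BJ)/def2-SVP in the gas phase of the 4-nitrophenyl member lies 3.6 kcal/mol above that of the ethyl member.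

Now the two transition states. Bond orders are Wiberg bond orders in the IAO basis and charges are IAO charges, at B3LYP-D3(BJ)/def2-SVP. The transition state is early in both members.

The changed group stands on N7. The bond to ask about is N7-C3, beside N9-C8. At the transition state of the ethyl member, N7-C3 is less advanced than N9-C8, and N9-C8 is further along than N7-C3 at the transition state of the 4-nitrophenyl member.

How evenly do the two bonds change? The calculation has a synchronicity of 0.70 at the transition state of the ethyl member, beside a synchronicity of 0.65 at the transition state of the 4-nitrophenyl member.

The two members are about the same in the mean share of their change in bond order that the two forming bonds have made, the charge on N7, the charge on C3 and the charge on C8, all at the transition state. At N9, the other end of the azide, the charge on N9 at the transition state of the 4-nitrophenyl member, -0.12 e, is more positive than that at the transition state of the ethyl member, -0.15 e.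

At the end of the step, with the ring closed, the reaction energy in electronic energy between the separate, relaxed molecules of the two sides at ωB97M-V/def2-TZVP//B3LYP-D3(BJ)/def2-SVP in the gas phase for the ethyl member, -24.1 kcal/mol, is lower than that for the 4-nitrophenyl member, -19.5 kcal/mol.

Finally, the barrier in electronic energy above the separated molecules at B3LYP-D3(BJ)/def2-SVP in the gas phase for the ethyl member, 9.8 kcal/mol, is lower than that for the 4-nitrophenyl member, 12.6 kcal/mol.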